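The forecaster saw the two drawn reactants, the drawn product, the list of bonds that change and the level at which the answer would be judged; it saw no energy, no length and no bond order. The reaction is `[CH2:3]=[CH:8][CH:2]=[O:1].C1CO[CH:7]=[CH:6]C1>>C1CO[C@H:7]2[CH2:3][CH:8]=[CH:2][O:1][C@H:6]2C1`, and partner A is `[CH2:3]=[CH:8][CH:2]=[O:1]`, which bears O1, C2, C3 and C8, and partner B is `[CH:6]1=[CH:7]OCCC1`, which bears C6 and C7. Reading the structures alone, two bonds form: C3-C7 closes between the methylene end of partner A and the ring carbon of partner B that bears the ring oxygen, and O1-C6 closes between the aldehyde oxygen and the neighbouring ring carbon. Within partner A, C3-C8 drops to a single bond, C2-O1 drops to a single bond, and C8-C2 rises to a double bond. Within partner B, C7-C6 drops to a single bond. The product is bicyclic, with a new six-membered ring joined to the six-membered ring that partner B brought along. The saddle point treated is the exo one, and its reacting atoms form a ring of six atoms.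

The forecaster reasoned that the empty orbital of the enal would be concentrated at its terminal carbon and at its oxygen. It reasoned that the ring oxygen of the enol ether would make one alkene carbon the nucleophilic end, and that the other could carry positive charge. From this pairing the forecaster expected the carbon-carbon bond to be much more developed at the saddle point than the carbon-oxygen bond. The carbon-carbon distance was expected to have the length usual for a forming bond between a polarised heterodiene and a rich alkene. The carbon-oxygen distance was expected to lie beyond that of a bond in mid-formation. The forecaster concluded that the transition state should be early, since it thought one bond hardly started and the other still distant from its final length. For the barrier, the forecaster argued that a heterodiene carrying nothing beyond its own aldehyde group should meet the enol ether at a real cost in free energy, and that the loss of entropy from the complex should add to it.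

Geometry comes first in the calculation. The optimised saddle point has C3-C7 at 1.97 Å at the transition state, against C3-C7 at 1.53 Å at the product end of the path. For this carbon-carbon contact, the blind forecast of 2.10 Å for C3-C7 at the transition state came out 0.13 Å too long, which counts as a hit. The second contact appears as O1-C6 at 2.17 Å, and the closed ring holds O1-C6 at 1.43 Å at the product end of the path. The blind forecast of 2.70 Å for O1-C6 at the transition state came out 0.53 Å too long.

How far have the bonds come at this geometry? For this question, the bond orders are of Wiberg's kind, in the IAO basis and the charges are IAO charges, at B3LYP-D3(BJ)/def2-SVP. Between the two partners, the bond order of O1-C6 at the transition state, 0.31, is smaller than that of C3-C7, 0.51. Inside the partners the calculation finds a bond order of 1.36 for C3-C8 at the transition state, a bond order of 1.39 for C8-C2 and a bond order of 1.50 for C2-O1; the alkene of partner B shows a bond order of 1.35 for C7-C6. Expressed as progress, C3-C7 stands at 51% of its change in bond order, while O1-C6 stands at 32% of its change in bond order. As an overall measure, the two forming bonds have made 42% of their change in bond order on average. On the position of the saddle point along the path, the blind forecast that the transition state would be early does not hold: the transition state is central.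

The height of the saddle point remains. As a convention, what follows is free energy (harmonic, 1 M) at M06-2X/def2-TZVP on geometries from B3LYP-D3(BJ)/def2-SVP in the gas phase wherever nothing else is named, with each barrier counted from the complex of the two partners. The ring closure ends with a reaction energy of -17.5 kcal/mol in free energy (harmonic, 1 M) between the minima at the two ends of the path at M06-2X/def2-TZVP//B3LYP-D3(BJ)/def2-SVP in the gas phase. Reaching the exo saddle point costs a 35.4 kcal/mol barrier in free energy (harmonic, 1 M) above the complex of the two partners at M06-2X/def2-TZVP//B3LYP-D3(BJ)/def2-SVP in the gas phase. Set against this value, the blind forecast of 22.0 kcal/mol for the barrier in free energy (harmonic, 1 M) above the complex of the two partners at M06-2X/def2-TZVP//B3LYP-D3(BJ)/def2-SVP in the gas phase came out 13.4 kcal/mol too low.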